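Student: How high is the barrier for closing `C[C:2](C)=[C:3](C)N[CH:4]=[O:6]` to `CC1(C)OC2NC21C`, and how does the number depend on the level that is named with it?

Tutor: Start with the bonds. Two new bonds are needed: C3-C4 forms and C2-O6 forms. Two double bonds pay for them: C3-C2 drops to a single bond, and C4-O6 drops to a single bond. With labels the step reads `C[C:3](N[CH:4]=[O:6])=[C:2](C)C>>C[C:3]12N[CH:4]1[O:6][C:2]2(C)C`. In the reactant, C3 carries a methyl group and the nitrogen, C2 carries two methyl groups, and the nitrogen links C3 to the formyl carbon C4, which bears O6. In the product C3, the nitrogen and C4 make a three-membered ring, and C3, C4, O6 and C2 make a four-membered ring that shares the C3-C4 bond with it. At the saddle point the reacting atoms C3, C4, O6 and C2 form a ring of four atoms.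

Now the energies need a convention, and here it is: what follows is electronic energy at B3LYP-D3(BJ)/def2-SVP in the gas phase wherever nothing else is named, with each barrier counted from the minimum at the reactant end of the path. The saddle point and the minima on both sides were optimised at that level only; every other level is a single point on those structures.

What is open, then? How high is the climb at the geometry's own level? What do the other three levels give for it? What do they give for the reaction energy? And which way does each one move the barrier?

For the climb itself, keeping the structures of the saddle point and of the minima on both sides as B3LYP-D3(BJ)/def2-SVP gave them, the barrier in electronic energy above the minimum at the reactant end of the path in the gas phase is 86.3 kcal/mol at B3LYP-D3(BJ)/def2-SVP, 86.6 kcal/mol at B3LYP/def2-SVP, 85.7 kcal/mol at M06-2X/def2-TZVP and 83.2 kcal/mol at ωB97M-V/def2-TZVP.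

The reaction energies come next, in the same order of levels. At the geometry's own level the calculation gives a 49.4 kcal/mol reaction energy in electronic energy between the minima at the two ends of the path at B3LYP-D3(BJ)/def2-SVP in the gas phase. Next the calculation gives a 49.1 kcal/mol reaction energy in electronic energy between the minima at the two ends of the path at B3LYP/def2-SVP//B3LYP-D3(BJ)/def2-SVP in the gas phase. The third value is a 41.7 kcal/mol reaction energy in electronic energy between the minima at the two ends of the path at M06-2X/def2-TZVP//B3LYP-D3(BJ)/def2-SVP in the gas phase. The fourth is a 41.4 kcal/mol reaction energy in electronic energy between the minima at the two ends of the path at ωB97M-V/def2-TZVP//B3LYP-D3(BJ)/def2-SVP in the gas phase.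

Now the shifts of the barrier, level by level. To begin, set against B3LYP-D3(BJ)/def2-SVP, B3LYP/def2-SVP//B3LYP-D3(BJ)/def2-SVP moves the barrier, counted from the minimum at the reactant end of the path, by 0.3 kcal/mol, which counts as about the same, both in electronic energy in the gas phase. Then, set against B3LYP-D3(BJ)/def2-SVP, M06-2X/def2-TZVP//B3LYP-D3(BJ)/def2-SVP moves the barrier, counted from the minimum at the reactant end of the path, by 0.6 kcal/mol, which counts as about the same, both in electronic energy in the gas phase. Finally, set against B3LYP-D3(BJ)/def2-SVP, ωB97M-V/def2-TZVP//B3LYP-D3(BJ)/def2-SVP lowers the barrier, counted from the minimum at the reactant end of the path, by 3.1 kcal/mol, both in electronic energy in the gas phase.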